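`O=[c:9]1[o:6][c:4](-c2ccc(-c3cccc(Cl)c3)o2)[n:5][s:3]1`

What has to happen at C4-O6 and S3-C9, the two bonds that must break in `O=[c:9]1[o:6][c:4](-c2ccc(-c3cccc(Cl)c3)o2)[n:5][s:3]1>>O=[C:9]=[O:6].Clc1cccc(-c2ccc([C:4]#[N+:5][S-:3])o2)c1`, and what does the barrier of this step come to in two kinds of calculation?

The step drawn here, read from left to right, is a loss of carbon dioxide from a 1,3,4-oxathiazol-2-one to a nitrile sulfide.

Take the reactant first, `O=[c:9]1[o:6][c:4](-c2ccc(-c3cccc(Cl)c3)o2)[n:5][s:3]1`. The ring that reacts has five members: C9, O6, C4, N5 and S3, in that order round the ring. C9 carries a carbonyl oxygen outside the ring and is bonded to O6 and S3, so this carbon stands between an oxygen and a sulfur. C4 is bonded to O6, has a double bond to N5, and carries the one substituent of this ring: a furan ring, joined through a carbon next to the furan oxygen. The other carbon next to that oxygen bears a phenyl ring with a chlorine meta to the furan link. N5 and S3 carry nothing beyond their ring neighbours.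

Two bonds of the ring break, C4-O6 and S3-C9. These two flank C9-O6, so the ring splits into two fragments: C9 with O6, and the chain of C4, N5 and S3. The first fragment, with its carbonyl oxygen, is `O=[C:9]=[O:6]`, where C9-O6 is drawn as a double bond and C9 bears two doubly bonded oxygens. The second is `[S-:3][N+:5]#[C:4]c1ccc(-c2cccc(Cl)c2)o1`, where C4-N5 is drawn as a triple bond, N5 has a formal positive charge, and S3, now at the open end of the chain, has a formal negative charge.

Geometries from B3LYP-D3(BJ)/def2-SVP; on them electronic energies in the gas phase, barriers from the reactant at its lowest located minimum. Between B3LYP-D3(BJ)/def2-SVP and B3LYP-D3(BJ)/def2-TZVP this step's barrier moves by -0.3 kcal/mol: from 35.2 kcal/mol to 34.9 kcal/mol. In its class, 97 steps computed alike, the same change comes to -0.6 kcal/mol in the median and to between -0.8 kcal/mol and -0.3 kcal/mol in eight of ten: this step lies at the upper edge of that span. A next step of this class computed alike: its barrier at B3LYP-D3(BJ)/def2-SVP plus the class's median, give or take 0.3 kcal/mol, is what to expect at B3LYP-D3(BJ)/def2-TZVP: it held in eight of ten or more of these steps. For this step the sum is 34.6 kcal/mol and the barrier at B3LYP-D3(BJ)/def2-TZVP 34.9 kcal/mol: 0.3 kcal/mol apart, within the allowance. On the same geometries the more reliable ωB97M-V/def2-TZVP gives this step a barrier of 43.4 kcal/mol.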